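`CC[C:5](=[O:2])/[C:7](C(F)F)=[C:4](/C)[O:9][SiH:3](C)C>>CC/[C:5]([O:2][SiH:3](C)C)=[C:7](\C(F)F)[C:4](C)=[O:9]`

`CC[C:5](=[O:2])/[C:7](C)=[C:4](/C)[O:9][SiH:3](C)C>>CC/[C:5]([O:2][SiH:3](C)C)=[C:7](\C)[C:4](C)=[O:9]`

As drawn, from left to right, either reaction is a 1,5-shift of a silyl group between the two oxygens of a silyl enol ether of a 1,3-dicarbonyl compound.

The difluoromethyl member and the methyl member share one skeleton, a chain of three carbons, C5, C7 and C4. C5 carries an ethyl group and the carbonyl oxygen O2, and C4 carries a methyl group and the oxygen O9. C7 is joined to C5 by a single bond and to C4 by a double bond. O9 bears the silicon atom Si3, which also holds one hydrogen and two methyl groups. Each reactant is thus a ketone at C5 and a silyl enol ether at C4. In both reactions, O2-Si3 forms and O9-Si3 breaks. C5-C7 rises to a double bond, C4-O9 rises to a double bond, O2-C5 drops to a single bond, and C7-C4 drops to a single bond. The one group that is changed stands on C7: a difluoromethyl group in the difluoromethyl member, a methyl group in the methyl member. C7 is an end of neither O2-Si3 nor O9-Si3; it stands next to C5 and C4, the carbons that bear O2 and O9. In each product, Si3 sits on O2, C5 is the enol ether carbon with its ethyl group, and C4 is a ketone carbon with its methyl group and O9.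

Both media use one set of geometries, optimised in the gas phase; both members' barriers are counted from the reactant at its lowest located minimum; the kind of energy and the level stay the same throughout: electronic energy, at B3LYP-D3(BJ)/def2-SVP; gaps of 1.0 kcal/mol or less are left uncalled. The barriers in the gas phase are 5.7 kcal/mol for the difluoromethyl member and 5.4 kcal/mol for the methyl member; with 0.3 kcal/mol between the two, the barriers are too close to call. The difluoromethyl member's barrier stands at 6.5 kcal/mol and the methyl member's at 4.9 kcal/mol in a conductor-like polarizable continuum model of toluene, a gap of 1.6 kcal/mol with the methyl member as the lower. Between the gas phase and the conductor-like model of toluene the two barriers move by +0.8 kcal/mol (the difluoromethyl member) and -0.5 kcal/mol (the methyl member); taken as the methyl member's barrier less the difluoromethyl member's, the gap is -0.3 kcal/mol in the gas phase and -1.6 kcal/mol in the conductor-like model of toluene, a move of 1.3 kcal/mol. Across 42 counted pairs of 51 reactions in this class, the same change of medium moves a barrier by 0.5 kcal/mol in the median and a pair's gap by 0.1 kcal/mol, sizes without sign; eight of ten gaps move by 0.4 kcal/mol or less; among the 16 pairs with a called gap in the gas phase the order is the same in the conductor-like model of toluene for 14, the other way round for none and too close to call for 2; this pair is among those counted. Should a further pair of this class come up, the gap in the gas phase carries over to the conductor-like model of toluene as it is, within 0.4 kcal/mol in eight cases of ten; a single barrier is another matter: its median move, 0.5 kcal/mol, is at least twice the gap's, 0.1 kcal/mol; none of these numbers says how accurate the continuum model is. Worked on this pair: a move of 1.3 kcal/mol, beyond the allowance of 0.4 kcal/mol; too close to call in the gas phase, the pair's order is called in the conductor-like model of toluene: the methyl member has the lower barrier.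

How often such an estimate holds was counted on some computed cases of the class; for further cases it may hold less often.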